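`C[c:8]1[n:5][n:6](-c2ccccc2Cl)[c:2](=O)[o:4]1`

The reactant is built on a five-membered ring. A methyl group sits on C8, a phenyl ring sits on N6, and an exocyclic oxygen sits on C2 as a carbonyl group. The phenyl ring bears a chlorine on the carbon next to the one joined to N6. The reaction as drawn is `C[c:8]1[n:5][n:6](-c2ccccc2Cl)[c:2](=O)[o:4]1>>C[C:8]#[N+:5][N-:6]c1ccccc1Cl.O=[C:2]=[O:4]`. As drawn, from left to right, this step is a loss of carbon dioxide from a 1,3,4-oxadiazol-2(3H)-one to a nitrile imine. In the reactant, `C[c:8]1[n:5][n:6](-c2ccccc2Cl)[c:2](=O)[o:4]1`, the ring runs from C8 through N5, N6, C2 and O4 and back to C8. O4 is the ring oxygen, placed between C2 and C8. N5 and N6 are neighbouring ring nitrogens: N5 is bonded to C8 and carries no substituent, while N6 is bonded to C2. Two ring bonds break in this step, C8-O4 and N6-C2, and these two share no atom. The ring therefore divides into two fragments. One fragment holds C2, O4 and the carbonyl oxygen, and the other holds C8, N5, N6 and the groups on C8 and N6. The bonds to the methyl group, to the chlorinated phenyl ring and to the carbonyl oxygen stand unchanged on both sides of the reaction as drawn. One product is carbon dioxide, `O=[C:2]=[O:4]`, in which C2-O4 is drawn as a double bond. The other is the open chain `C[C:8]#[N+:5][N-:6]c1ccccc1Cl`, in which C8-N5 is drawn as a triple bond, N5 bears a formal positive charge and N6 bears a formal negative charge. Geometries from B3LYP-D3(BJ)/def2-SVP; on them electronic energies in the gas phase, barriers from the reactant at its lowest located minimum. From B3LYP-D3(BJ)/def2-SVP to ωB97M-V/def2-TZVP this step's barrier goes from 50.8 kcal/mol to 57.0 kcal/mol: by +6.2 kcal/mol. For that change the class's median is +5.6 kcal/mol over 54 steps computed alike; eight of ten lie between +5.1 kcal/mol and +6.7 kcal/mol; this step lies inside that span. For a next step of this class computed alike: add the class's median to the barrier at B3LYP-D3(BJ)/def2-SVP and allow for 1.1 kcal/mol: in eight of ten or more of these steps the sum lay that near the barrier at ωB97M-V/def2-TZVP. This step's own sum, 56.4 kcal/mol, misses its barrier at ωB97M-V/def2-TZVP by 0.6 kcal/mol: within the allowance; without the median added the miss is 6.2 kcal/mol; this step is one of the 54 steps counted.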